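`C[n:3]1[n:8][n:4][c:1](-c2ccc(C(F)F)o2)[n:2]1`

The tetrazole ring on my page has five atoms: C1 and the four nitrogens N2, N3, N8 and N4. A methyl group sits on N3, and C1 carries a furan ring that bears a difluoromethyl group. N2 lies between these two substituted atoms. The reaction as drawn is `C[n:3]1[n:8][n:4][c:1](-c2ccc(C(F)F)o2)[n:2]1>>C[N-:3][N+:2]#[C:1]c1ccc(C(F)F)o1.[N:8]#[N:4]`. The step drawn here, read from left to right, is a loss of dinitrogen from a 2,5-disubstituted tetrazole to a nitrile imine.

Two bonds break, C1-N4 and N3-N8. N8 and N4 leave as dinitrogen. The chain that stays runs from N3 through N2 to C1, with the methyl group at one end and the furan ring at the other, and the drawing puts a negative charge on N3 and a positive charge on N2.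

How high is the saddle point on the way there? Which number do I quote when a colleague asks for "the barrier"? Does the answer move with the kind of energy, or with the place where the count starts?

Barriers are counted from the reactant at its lowest located minimum; unless something else is named they are given in electronic energy, in the gas phase, at ωB97M-V/def2-TZVP//B3LYP-D3(BJ)/def2-SVP. Starting from the bare electronic energy, the calculation finds a barrier of 52.0 kcal/mol in electronic energy above the reactant at its lowest located minimum at ωB97M-V/def2-TZVP//B3LYP-D3(BJ)/def2-SVP in the gas phase. Zero-point energy is the next thing to bring in, and the step then shows a barrier of 48.2 kcal/mol in electronic energy with zero-point energy above the reactant at its lowest located minimum at ωB97M-V/def2-TZVP//B3LYP-D3(BJ)/def2-SVP in the gas phase. On the enthalpy scale, the computed step has a barrier of 48.9 kcal/mol in enthalpy above the reactant at its lowest located minimum at ωB97M-V/def2-TZVP//B3LYP-D3(BJ)/def2-SVP in the gas phase.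

The free energy of activation is the gap in Gibbs energy between the saddle point and the starting minimum, the quantity that enters a rate equation. With all modes treated as harmonic, the step carries a barrier of 47.1 kcal/mol in free energy (harmonic, 1 atm) above the reactant at its lowest located minimum at ωB97M-V/def2-TZVP//B3LYP-D3(BJ)/def2-SVP in the gas phase. The low modes can also be handled another way, and that treatment gives a barrier of 47.4 kcal/mol in free energy (low modes after Grimme, 1 atm) above the reactant at its lowest located minimum at ωB97M-V/def2-TZVP//B3LYP-D3(BJ)/def2-SVP in the gas phase. Now the standard state changes. The harmonic treatment then comes to a barrier of 47.1 kcal/mol in free energy (harmonic, 1 M) above the reactant at its lowest located minimum at ωB97M-V/def2-TZVP//B3LYP-D3(BJ)/def2-SVP in the gas phase, and the Grimme treatment comes to a barrier of 47.4 kcal/mol in free energy (low modes after Grimme, 1 M) above the reactant at its lowest located minimum at ωB97M-V/def2-TZVP//B3LYP-D3(BJ)/def2-SVP in the gas phase.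

What about the starting point of the count? A single molecule goes in, so the drawing shows two partners on the product side only. Counted from the end of the path itself, the step has a barrier of 52.0 kcal/mol in electronic energy above the minimum at the reactant end of the path at ωB97M-V/def2-TZVP//B3LYP-D3(BJ)/def2-SVP in the gas phase.

Where does the step lead? The smaller basis gives a reaction energy of 22.0 kcal/mol in electronic energy between the minima at the two ends of the path at B3LYP-D3(BJ)/def2-SVP in the gas phase. The step has a reaction energy of 24.2 kcal/mol in electronic energy between the minima at the two ends of the path at ωB97M-V/def2-TZVP//B3LYP-D3(BJ)/def2-SVP in the gas phase.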